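The bonds that have to be made and broken can be read off `CC(=O)[N-:1][N+:5](C)=[CH2:4].c1csc([C:9]#[CH:3])c1>>CC(=O)[N:1]1[N:5](C)[CH2:4][CH:3]=[C:9]1c1cccs1`: C4-C3 and N1-C9 form, and no bond is drawn as breaking. The step drawn here, read from left to right, is a 1,3-dipolar cycloaddition of an azomethine imine to an alkyne. The first molecule is a short open chain running from C4 through N5 to N1. C4 is a methylene end, double-bonded to N5. N5 carries a methyl group and the formal plus charge. N1 carries the formal minus charge and an acetyl group. The second molecule is a terminal alkyne on a thiophene ring: C3 bears a hydrogen, and C9 is attached to the ring at the carbon next to sulfur. C4-N5 drops to a single bond, and C3-C9, drawn triple on the left, is drawn double on the right. What is new on the right is a neutral five-membered ring of N1, N5, C4, C3 and C9. In that ring C4 is a methylene group, and C9 bears the thiophene ring and the bond to the acetylated N1.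

The geometries come from B3LYP-D3(BJ)/def2-SVP; the barriers, electronic energies in the gas phase, count from the separated molecules. This step's barrier is 15.1 kcal/mol at B3LYP/def2-SVP and 5.5 kcal/mol at B3LYP-D3(BJ)/def2-SVP: it moves by -9.6 kcal/mol. In its class 392 steps are computed alike, median move -8.6 kcal/mol; eight of ten moves range from -10.1 kcal/mol to -7.3 kcal/mol: this step lies inside that span. The barrier at B3LYP-D3(BJ)/def2-SVP of a next step computed alike is estimated by its barrier at B3LYP/def2-SVP with the class's median added, give or take 1.5 kcal/mol: in eight of ten cases or more a counted step stayed within the allowance. With no median added, this step's two barriers, 15.1 kcal/mol and 5.5 kcal/mol, are 9.6 kcal/mol apart; the sum with the median, 6.5 kcal/mol, is 1.0 kcal/mol off, within the allowance. This step belongs to the 392 steps counted.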